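`CC[C@:6]1(c2ccc(F)cc2)[CH2:2][C:4](=O)[O:8]1>>CC[C:6](c1ccc(F)cc1)=[CH2:2].O=[C:4]=[O:8]`

`CC[C@@:6]1(C2CC2)[CH2:2][C:4](=O)[O:8]1>>CC[C:6](C1CC1)=[CH2:2].O=[C:4]=[O:8]`

One class holds both reactions shown: taken from left to right as drawn, either one is a loss of carbon dioxide from a beta-lactone ([2+2] cycloreversion to an alkene).

Same in both, the 4-fluorophenyl member and the cyclopropyl member: one molecule on the left-hand side, a beta-lactone with a four-membered ring, and two molecules on the right-hand side, an alkene and carbon dioxide. Round the ring: C2 is a methylene carbon, bonded to the carbonyl carbon C4; C4 is bonded to the ring oxygen O8; O8 is bonded to C6; C6 closes back onto C2 and carries an ethyl group. The bond changes are shared too, so I note them once. C2-C4 breaks and C6-O8 breaks. C2-C6 rises to a double bond, the alkene bond of the right-hand side. O8-C4 rises to a double bond, and C4 stands in carbon dioxide between O8 and the carbonyl oxygen. The one group that changes stands on C6: a 4-fluorophenyl ring in the 4-fluorophenyl member, a cyclopropyl ring in the cyclopropyl member. On the left-hand side that puts it on a ring carbon, directly on an atom whose bonds change, next to O8 and C2. On the right-hand side it stands on C6, an alkene carbon, next to C2.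

Only the medium changes; the reaction energies stay electronic and at B3LYP-D3(BJ)/def2-SVP; the same structures, those optimised in the gas phase, are used in both media; either member's reaction energy is a difference between the separate, relaxed molecules of the two sides: right-hand side less left-hand side; lower means more negative or less positive, and a lower member is named only where the two differ by more than 1.0 kcal/mol.

The reaction energies in the gas phase are -7.4 kcal/mol (the 4-fluorophenyl member) and -4.7 kcal/mol (the cyclopropyl member): a difference of 2.7 kcal/mol, and the 4-fluorophenyl member lies lower.

For the reaction energy in a conductor-like polarizable continuum model of toluene the calculation returns -6.0 kcal/mol for the 4-fluorophenyl member and -3.3 kcal/mol for the cyclopropyl member; the two differ by 2.7 kcal/mol, with the 4-fluorophenyl member the lower.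

On paper, the cyclopropyl member's reaction forwards and the 4-fluorophenyl member's backwards add up to an exchange, whose energy is the cyclopropyl member's reaction energy less the 4-fluorophenyl member's.

The step from the gas phase to the conductor-like model of toluene changes the reaction energy of the 4-fluorophenyl member by +1.4 kcal/mol and that of the cyclopropyl member by +1.4 kcal/mol: the difference stays at +2.7 kcal/mol, the same to the tenth.

Within the class (196 counted pairs from 106 reactions), signs aside, the median is 1.4 kcal/mol for a reaction energy's shift and 0.3 kcal/mol for a difference's change, and 0.5 kcal/mol bounds the change in eight pairs out of ten; ranking is possible in the gas phase for 140 pairs: in the conductor-like model of toluene the ranking comes out the same in 133, opposite in none, too close to call in 7; that count includes this pair.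

If a further pair from the class is to be judged, take the difference as it stands in the gas phase and use that value in the conductor-like model of toluene: eight pairs out of ten stay within 0.5 kcal/mol; of the 140 ranked pairs the ranking survives in 133; for a single reaction energy the median shift is 1.4 kcal/mol, two times the difference's 0.3 kcal/mol or more; the counts compare one setting with the other and give no verdict on the continuum model.

The rule holds exactly here: the difference is the same to the tenth at both settings; in the gas phase as in the conductor-like model of toluene, the lower reaction energy belongs to the 4-fluorophenyl member.

How often such an estimate holds was counted on some computed cases of the class; for further cases it may hold less often.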